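Question: what does "the barrier" mean for the addition of `C=O` to `ClC1=CCCC=C1` that gives `ClC1=C[C@H]2CC[C@@H]1CO2`, and which numbers may be quoted for it?

Read the structures as drawn. The ring partner `Cl[C:4]1=[CH:8]CC[CH:7]=[CH:3]1` is a six-membered carbocycle with two double bonds, C4-C8 and C3-C7, joined through the single bond C4-C3. A chlorine atom sits on C4, an inner carbon of this unit. The end atoms C8 and C7 each carry one hydrogen and are tied to each other through two methylene groups. The other partner, `[CH2:2]=[O:1]`, has only a methylene carbon C2 and an oxygen O1. In the product, C8-C2 forms and C7-O1 forms. C8-C4 drops to a single bond, C3-C7 drops to a single bond, and C2-O1 drops to a single bond. C4-C3 rises to a double bond, which still carries the chlorine on C4. The result is a bicyclic ether in which C2 and O1 bridge C8 and C7.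

There is one saddle point between these structures. How high does it lie? From which starting point is the height counted? What do other levels of theory give on the same geometries, and what does a surrounding medium do?

A convention comes before any energy: energies are given in electronic energy at ωB97M-V/def2-TZVP//B3LYP-D3(BJ)/def2-SVP in the gas phase, unless something else is named, and a barrier is counted from the separated molecules. Under that convention the calculation gives a barrier of 19.1 kcal/mol in electronic energy above the separated molecules at ωB97M-V/def2-TZVP//B3LYP-D3(BJ)/def2-SVP in the gas phase.

Now the starting point of the count. The two partners can meet in a complex ahead of the saddle point, and from that minimum the same saddle point shows a barrier of 23.3 kcal/mol in electronic energy above the complex of the two partners at ωB97M-V/def2-TZVP//B3LYP-D3(BJ)/def2-SVP in the gas phase. At the level of the geometry itself, counted from the complex of the two partners the barrier in electronic energy at B3LYP-D3(BJ)/def2-SVP in the gas phase is 6.1 kcal/mol higher than counted from the separated molecules. One caution: in a basis of this size each partner borrows the other's basis functions once the two are close, which lowers the complex and the transition state by a few kcal/mol against the separated molecules (basis-set superposition).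

Next the level of theory, with nothing moved in the structures: with the saddle point and the minima on both sides kept as optimised at B3LYP-D3(BJ)/def2-SVP, the barrier in electronic energy above the separated molecules in the gas phase comes to 13.5 kcal/mol at B3LYP-D3(BJ)/def2-SVP, 13.2 kcal/mol at B3LYP-D3(BJ)/6-31G(d), 18.3 kcal/mol at M06-2X/6-311+G(d,p), 19.6 kcal/mol at ωB97X-D/6-311+G(d,p) and 19.1 kcal/mol at ωB97M-V/def2-TZVP. Each shift can be stated against the geometry's own level. Set against B3LYP-D3(BJ)/def2-SVP, B3LYP-D3(BJ)/6-31G(d)//B3LYP-D3(BJ)/def2-SVP moves the barrier, counted from the separated molecules, by 0.3 kcal/mol, which counts as about the same, both in electronic energy in the gas phase. Set against B3LYP-D3(BJ)/def2-SVP, M06-2X/6-311+G(d,p)//B3LYP-D3(BJ)/def2-SVP raises the barrier, counted from the separated molecules, by 4.8 kcal/mol, both in electronic energy in the gas phase. Set against B3LYP-D3(BJ)/def2-SVP, ωB97X-D/6-311+G(d,p)//B3LYP-D3(BJ)/def2-SVP raises the barrier, counted from the separated molecules, by 6.0 kcal/mol, both in electronic energy in the gas phase.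

The medium remains, in four continuum descriptions. For toluene, going from the gas phase to a conductor-like polarizable continuum model of toluene at B3LYP-D3(BJ)/def2-SVP, in electronic energy, moves the barrier, counted from the separated molecules, by 0.4 kcal/mol, which counts as about the same. With the other model of the same solvent, going from the gas phase to the SMD (solvation model based on density) continuum model of toluene at B3LYP-D3(BJ)/def2-SVP, in electronic energy, moves the barrier, counted from the separated molecules, by 0.3 kcal/mol, which counts as about the same. For acetonitrile, going from the gas phase to a conductor-like polarizable continuum model of acetonitrile at B3LYP-D3(BJ)/def2-SVP, in electronic energy, moves the barrier, counted from the separated molecules, by 0.7 kcal/mol, which counts as about the same. Finally, going from the gas phase to the SMD (solvation model based on density) continuum model of acetonitrile at B3LYP-D3(BJ)/def2-SVP, in electronic energy, moves the barrier, counted from the separated molecules, by 0.3 kcal/mol, which counts as about the same.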